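`CCO[C:7]1=[CH:3][S:1][C@@H:4]1C>>CCO/[C:7]([CH:3]=[S:1])=[CH:4]\C`

`COc1ccc([C:7]2=[CH:3][S:1][C@@H:4]2C)cc1>>COc1ccc(/[C:7]([CH:3]=[S:1])=[CH:4]\C)cc1`

The pair shown is made of two reactions of a single class: each time, from left to right as drawn, a four-electron ring opening of a 2H-thiete. The ethoxy member carries an ethoxy group on C7 where the 4-methoxyphenyl member carries a 4-methoxyphenyl group, and this is the single change between the two structures. On the left-hand side of each reaction stands a four-membered ring of S1, C3, C7 and C4: sulfur is joined to C3 and to C4, C7 is joined to C3 by a double bond and to C4 by a single bond, and C4 bears a methyl group. On the right-hand side of each stands an open chain running from S1 through C3 and C7 to C4, with the methyl group at the C4 end. The bond changes are the same in both members: S1-C4 breaks, which opens the ring; S1-C3 rises to a double bond; C7-C4 rises to a double bond; and C3-C7 drops to a single bond. In the ethoxy member an oxygen atom links the ethyl chain to C7. In the 4-methoxyphenyl member a carbon atom of the benzene ring is bonded to C7, and the methoxy group stands on the ring carbon opposite it. C7 is itself an atom whose bonds change, so on both sides of both reactions the varied group sits directly on such an atom.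

Structures are not part of the comparison: reactants and products are those of B3LYP-D3(BJ)/def2-SVP, and so are the harmonic frequencies; for both members the reaction energy is taken between the reactant and the product, each at its lowest located minimum, right-hand side less left-hand side; lower means further towards the negative; at 1.0 kcal/mol or less apart, two reaction energies are too close to call; only the kind of energy changes; level and medium stay B3LYP-D3(BJ)/def2-SVP and the gas phase; each free energy is that of ideal gases at 1 atm and 298.15 K. In electronic energy, -6.8 kcal/mol is computed as the reaction energy of the ethoxy member, -4.3 kcal/mol as that of the 4-methoxyphenyl member; the difference comes to 2.5 kcal/mol, and the lower value belongs to the ethoxy member. The ethoxy member has a reaction energy of -8.5 kcal/mol in free energy, the 4-methoxyphenyl member one of -5.4 kcal/mol, so that the ethoxy member lies 3.1 kcal/mol lower. The difference, the 4-methoxyphenyl member's reaction energy less the ethoxy member's, is itself a reaction energy: that of a formal exchange, the 4-methoxyphenyl member's reaction run forwards and the ethoxy member's run backwards. From electronic energy to free energy, -1.7 kcal/mol is the shift of the ethoxy member's reaction energy and -1.1 kcal/mol that of the 4-methoxyphenyl member's: the difference goes from +2.5 kcal/mol to +3.1 kcal/mol, a change of 0.6 kcal/mol. From 82 reactions of this class 87 pairs were formed and counted: one reaction energy shifts by 0.7 kcal/mol and a pair's difference by 0.3 kcal/mol (median sizes); in eight pairs out of ten the difference changes by 0.7 kcal/mol at most; a lower member is named in electronic energy in 64 pairs; in free energy that member stays lower in 63, gives way in none, and the call is too close in 1; this pair is one of the pairs counted for the class. For one more pair from the class, carry the difference in electronic energy over unchanged; eight times out of ten the difference in free energy lies within 0.7 kcal/mol of that; in 63 of the 64 ranked pairs the lower member stays the same; single reaction energies are shifted at least twice as much, 0.7 kcal/mol against 0.3 kcal/mol in the median; the accuracy of the harmonic treatment is not what these counts test. Held against that rule, this pair's difference changes by 0.6 kcal/mol, within the rule's 0.7 kcal/mol; the ranking is the same both times: the ethoxy member lies lower in electronic energy and in free energy.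

How often such an estimate holds was counted on some computed cases of the class; for further cases it may hold less often.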